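`CC[N:9]=[N+:8]=[N-:1].CC(=O)c1ccc([C:5]#[CH:3])cc1`

How much does the barrier of this azide and alkyne ring closure move when the group on N9 is changed, and what moves with it?

Let us begin at that one position, and take it slowly. The group on N9 of the azide is the one thing that varies, and five groups are tried there: ethyl, allyl, cyanomethyl, methoxymethyl and methyl. The partner stays the same throughout, the alkyne `C#Cc1ccc(C(C)=O)cc1`, a benzene ring with the triple bond at one corner and an acetyl group at the opposite corner.

Here is the ethyl case as drawn, with its atoms labelled: `CC[N:9]=[N+:8]=[N-:1].CC(=O)c1ccc([C:5]#[CH:3])cc1>>CC[n:9]1[n:8][n:1][cH:3][c:5]1-c1ccc(C(C)=O)cc1`. Read the labels slowly. In the azide chain, N9 carries the group, N8 is the central nitrogen with the formal plus charge, and N1 is the end nitrogen with the formal minus charge. In the alkyne, C5 carries the benzene ring and C3 carries the hydrogen.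

All five members do the same thing as drawn. Two bonds form, N9-C5 and N1-C3, and the drawn equation breaks no bond outright and loses no atom. The azide chain and the triple bond C5-C3 both end up inside the new ring. The product `CC[n:9]1[n:8][n:1][cH:3][c:5]1-c1ccc(C(C)=O)cc1` carries a five-membered ring of three nitrogens and two carbons. In that ring, the group on N9 and the benzene ring stand on neighbouring atoms, and this arrangement is the same in every member.

Now look at what differs. The varied group stays outside the new ring, and it is joined to N9, one of the atoms that takes up a new bond. Each group reaches N9 through a carbon. Set the azides side by side and they sort themselves. In `CC[N:9]=[N+:8]=[N-:1]`, `C=CC[N:9]=[N+:8]=[N-:1]`, `N#CC[N:9]=[N+:8]=[N-:1]` and `COC[N:9]=[N+:8]=[N-:1]`, the carbon on N9 is a methylene carrying something further. In `CN=[N+]=[N-]`, that carbon carries three hydrogens and nothing else.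

Among the four with a methylene, look at what comes next. Ethyl and allyl hold carbon and hydrogen alone, with a methyl group in ethyl and a carbon-carbon double bond in allyl. Cyanomethyl and methoxymethyl bring in another element beyond the methylene: the nitrogen of a cyano group in one, and an oxygen bonded straight to the methylene in the other.

That drawing leaves several questions open. How high is the barrier for each group? Do azides that look alike on paper sit side by side in energy? Which other quantity changes from member to member? And how far have the two new bonds come at the transition state, and how evenly?

For the energies we need a common footing: the level is ωB97M-V/def2-TZVP//B3LYP-D3(BJ)/def2-SVP in the gas phase, the energies are given in electronic energy and a barrier is counted from the separated molecules, unless something else is named. Start with the two groups of carbon and hydrogen on a methylene. In the calculation, the barrier in electronic energy above the separated molecules at ωB97M-V/def2-TZVP//B3LYP-D3(BJ)/def2-SVP in the gas phase for the ethyl member, 18.0 kcal/mol, and that for the allyl member, 18.4 kcal/mol, are about the same. Turning to the two groups with nitrogen or oxygen beyond the methylene, the barrier in electronic energy above the separated molecules at ωB97M-V/def2-TZVP//B3LYP-D3(BJ)/def2-SVP in the gas phase for the cyanomethyl member, 17.2 kcal/mol, and that for the methoxymethyl member, 17.6 kcal/mol, are about the same. The azide with the bare carbon on N9 is computed to have a barrier for the methyl member of 18.7 kcal/mol in electronic energy above the separated molecules at ωB97M-V/def2-TZVP//B3LYP-D3(BJ)/def2-SVP in the gas phase. Over all five members there is a range of 1.5 kcal/mol between the lowest and the highest value of the barrier in electronic energy above the separated molecules at ωB97M-V/def2-TZVP//B3LYP-D3(BJ)/def2-SVP in the gas phase in the series.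

Which other quantity changes along with the barrier? It is best to ask about one at a time, and the energy of the whole conversion from azide and alkyne to the ring comes up next. In rising order of the reaction energy in electronic energy between the separate, relaxed molecules of the two sides at ωB97M-V/def2-TZVP//B3LYP-D3(BJ)/def2-SVP in the gas phase: the allyl member, -74.9 kcal/mol, and the methoxymethyl member, -74.7 kcal/mol, and the ethyl member, -74.4 kcal/mol, and the methyl member, -74.4 kcal/mol, about the same; the cyanomethyl member, -73.2 kcal/mol.

Now go to the saddle point itself. How long are the two new bonds there? Take the ethyl and allyl groups again: N1-C3 at the transition state of the ethyl member, 2.12 Å, is shorter than N9-C5, 2.23 Å, and N9-C5 at the transition state of the allyl member, 2.23 Å, is longer than N1-C3, 2.13 Å. For the pair with nitrogen or oxygen, the optimised structures have lengths of 2.25 Å for N9-C5 and 2.11 Å for N1-C3 at the transition state of the cyanomethyl member and lengths of 2.24 Å for N9-C5 and 2.11 Å for N1-C3 at the transition state of the methoxymethyl member. The remaining azide has lengths of 2.24 Å for N9-C5 and 2.12 Å for N1-C3 at the transition state of the methyl member.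

A distance is one measure, and the change in bonding is another. For that second measure, bond orders are Wiberg bond orders in the IAO basis, at B3LYP-D3(BJ)/def2-SVP. How far have the new bonds come? In the calculation, the two forming bonds have made 22% of their change in bond order on average at the transition state of the ethyl member, and the two forming bonds have made 22% of their change in bond order on average at the transition state of the cyanomethyl member. Placed on the path as a whole, the transition state is early in all five members.

How evenly do the two bonds change? The groups of carbon and hydrogen have a synchronicity of 0.91 at the transition state of the ethyl member, a synchronicity of 0.91 at the transition state of the allyl member and a synchronicity of 0.91 at the transition state of the methyl member. The pair with nitrogen or oxygen has a synchronicity of 0.87 at the transition state of the cyanomethyl member and a synchronicity of 0.90 at the transition state of the methoxymethyl member.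

Which of the two new bonds has come further in the ethyl, allyl and methyl members? Here, at the transition state of the ethyl member, N1-C3 and N9-C5 are about equally far along, and N1-C3 and N9-C5 are about equally far along at the transition state of the allyl member. At the transition state of the methyl member, N1-C3 and N9-C5 are about equally far along.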